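Nothing about this step can be claimed until the structures are read: `c1(C(=O)NCc2cc(c(Cl)cc2)C(F)(F)F)cc([C@H](C)Oc2cccnc2N[c:3]2cnn([cH:4]2)C)ccc1.[CH3:9]>>c1ccc(C(NCc2ccc(c(C(F)(F)F)c2)Cl)=O)cc1[C@@H](Oc1cccnc1N[C:3]1C=NN([C@H:4]1[CH3:9])C)C`. C9 is the carbon of the methyl radical. Its target, C4, is a ring carbon of the substrate that bears one hydrogen and stands next to the ring nitrogen carrying a methyl group. On the other side of C4 stands C3, the ring carbon that bears the nitrogen linking the five-membered ring to the pyridine ring. The change drawn is an attack of a small carbon radical at a carbon of a five-membered aromatic ring. One bond forms, C4-C9, and none breaks. C3-C4 becomes a single bond in the product as drawn, where C3 carries the unpaired electron and C4 bears both its hydrogen and the new methyl group.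

That much is bookkeeping. What has to be known next? How far apart are C4 and C9 at the saddle, and has the ring bond changed there at all? The optimised structure shows C4-C9 at 2.22 Å in the transition state. One length needs a neighbour to be read against, and for the new bond that neighbour is C4-C9 at 1.54 Å at the product end. The ring bond calls for three pictures, and the computed structures show C3-C4 at 1.38 Å in the path's first minimum, C3-C4 at 1.41 Å at the transition state and C3-C4 at 1.50 Å in the path's last minimum.

How large is the barrier? That question needs its terms: gas-phase electronic energy is meant, counted from the separate molecules. The origin of structures and energies is a neural network potential, OrbMol v2. For this step the calculation yields a 6.5 kcal/mol barrier. And where does the step stop? The product side comes with a reaction energy of -21.5 kcal/mol, between the separate, relaxed molecules of the two sides. The barrier rests on one initial conformer. The potential was trained to match ωB97M-V/def2-TZVPD. To agree with DFT on like steps, the energy of the separated reactants was raised by four tenths of a kcal/mol.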